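On seeing `C#[C:1][CH:9](C)[NH:2]C=O` set against `C/[C-:9]=[NH+:2]/C=O` and `C#[CH:1]`, the forecaster thought of a fragmentation joined to a hydrogen shift. The drawn structures say what must happen. C9 carries a methyl group, the hydrogen H9, the alkyne carbon C1 and the formamide nitrogen N2. C9-C1 breaks, C9-H9 breaks, and C1-H9 forms, so that ethyne leaves and the remainder is drawn with a negative formal charge on C9 and a positive one on N2. The reacting atoms C1, H9 and C9 form a ring of three atoms at the transition state.

The forecaster reasoned that a neutral molecule would be split into ethyne and a charge-separated fragment with no surroundings to support the charges. It reasoned that the transition state should therefore lie close to the products. The forecaster argued that C1 would accept the hydrogen poorly until the carbon-carbon bond had been given up, and it thought that this would push the saddle point further toward the product side. H9 was accordingly expected to sit closer to C1 than to C9 at the saddle point, with the old bond to C9 expected to be clearly stretched. For the barrier, the forecaster thought that the tight three-centred arrangement, the separation of charge and the weak support from the methyl and formyl groups would all add to the cost. It expected a very high value.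

The geometry comes first. In the optimised reactant the hydrogen is bound to C9 in the ordinary way, with C9-H9 measuring 1.10 Å at the reactant end of the path. At the saddle point the new bond to the alkyne carbon is found as C1-H9 measuring 1.46 Å at the transition state. The forecast of 1.25 Å for C1-H9 was 0.21 Å too short. The bond being given up by the same hydrogen appears as C9-H9 measuring 1.24 Å. On that distance, the forecast of 1.45 Å for C9-H9 was 0.21 Å too long. The carbon-carbon bond completes the three-membered arrangement: the calculation has C9-C1 measuring 1.47 Å at the reactant end of the path and C9-C1 measuring 2.39 Å at the transition state.

How far each bond has come is a question of bond orders, and here bond orders are Wiberg bond orders in the IAO basis and charges are IAO charges. The saddle point shows a C9-C1 bond order of 0.37 at the transition state and a C9-H9 bond order of 0.58, beside a C1-H9 bond order of 0.34. Put as progress, C9-C1 has covered 66% of the way to its product bond order, whereas C1-H9 has covered 38% of the way to its product bond order and C9-H9 has covered 37% of the way to its product bond order. The bond to nitrogen takes part as well, with a C9-N2 bond order of 1.38. The computed charges place a charge of -0.04 e on C1 at the reactant end of the path and a charge of -0.31 e on C1 at the transition state. On average the three forming and breaking bonds stand at 47% of their change in bond order. As to where the saddle point lies along the path, the blind forecast that the transition state would be late does not hold: the transition state is central.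

What remains is the height of the climb. For the energies, barriers are counted from the minimum at the reactant end of the path; unless something else is named they are given in electronic energy, in the gas phase, at B3LYP-D3(BJ)/def2-SVP. The two ends of the path are separated by a reaction energy in electronic energy between the minima at the two ends of the path at B3LYP-D3(BJ)/def2-SVP in the gas phase that comes to 67.9 kcal/mol. The fragmentation itself faces an 86.5 kcal/mol barrier in electronic energy above the minimum at the reactant end of the path at B3LYP-D3(BJ)/def2-SVP in the gas phase. The blind forecast of 60.0 kcal/mol for the barrier in electronic energy above the minimum at the reactant end of the path at B3LYP-D3(BJ)/def2-SVP in the gas phase was 26.5 kcal/mol too low.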